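Question: for the step `C[C:4](C(N)[C:6](O)=[O:3])([NH2:9])[CH3:2]>>[H]/[N:9]=[C:4](\C)C(N)[C:6](O)([OH:3])[CH3:2]`, how high is the barrier at each of three levels of theory when the geometries stay those of one level?

Answer. Two bonds are made and two are broken. C2-C6 forms and O3-H9 forms; C4-C2 breaks and N9-H9 breaks. In the reactant `C[C:4](C(N)[C:6](O)=[O:3])([NH2:9])[CH3:2]` the carbon C4 carries two methyl groups, the amino nitrogen N9 and the carbon that links it to the carboxyl carbon C6. One of these methyl groups, C2, leaves C4 and ends on C6. The hydrogen H9 leaves N9 and ends on the carbonyl oxygen O3. As drawn, C4-N9 rises to a double bond and C6-O3 drops to a single bond. The product `[H]/[N:9]=[C:4](\C)C(N)[C:6](O)([OH:3])[CH3:2]` therefore has an imine at C4 and, at C6, a carbon that bears two hydroxyl groups and the migrated methyl group. At the saddle point the reacting atoms C2, C6, O3, H9, N9 and C4 form a ring of six atoms.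

The saddle point and the minima on both sides of it were optimised at B3LYP-D3(BJ)/def2-SVP; the other two levels are single points on those structures. What is open is this: what does the climb cost, and by how much does the number move from one level to the next?

As a convention, energies are given in electronic energy at B3LYP-D3(BJ)/def2-SVP in the gas phase, unless something else is named, and a barrier is counted from the minimum at the reactant end of the path. For the methyl and hydrogen transfer, the calculation finds that, with the saddle point and the minima on both sides kept as optimised at B3LYP-D3(BJ)/def2-SVP, the barrier in electronic energy above the minimum at the reactant end of the path in the gas phase comes to 69.8 kcal/mol at B3LYP/def2-SVP, 75.1 kcal/mol at M06-2X/def2-TZVP and 69.4 kcal/mol at B3LYP-D3(BJ)/def2-SVP.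

The reaction energies come next. The geometry's own level gives a reaction energy of 15.1 kcal/mol in electronic energy between the minima at the two ends of the path at B3LYP-D3(BJ)/def2-SVP in the gas phase. Leaving out the dispersion term, the calculation gives a reaction energy of 14.4 kcal/mol in electronic energy between the minima at the two ends of the path at B3LYP/def2-SVP//B3LYP-D3(BJ)/def2-SVP in the gas phase. The third level gives a reaction energy of 14.5 kcal/mol in electronic energy between the minima at the two ends of the path at M06-2X/def2-TZVP//B3LYP-D3(BJ)/def2-SVP in the gas phase.

Now the shifts of the barrier against the geometry's own level, in the same order of levels. According to the calculation, going from B3LYP-D3(BJ)/def2-SVP to B3LYP/def2-SVP//B3LYP-D3(BJ)/def2-SVP, in electronic energy in the gas phase, moves the barrier, counted from the minimum at the reactant end of the path, by 0.4 kcal/mol, which counts as about the same. For the other functional and basis set, going from B3LYP-D3(BJ)/def2-SVP to M06-2X/def2-TZVP//B3LYP-D3(BJ)/def2-SVP, in electronic energy in the gas phase, raises the barrier, counted from the minimum at the reactant end of the path, by 5.7 kcal/mol.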